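The question: in the reaction `C/[N+:8]([CH2-:4])=[CH:9]/[C:1](C)=O.O=C[CH:6]=[CH2:5]>>C[N:8]1[CH2:4][C@@H:6](C=O)[CH2:5][C@H:9]1[C:1](C)=O`, which bonds are made and broken, which ring results, and how high is the barrier of the step?

C9-C5 forms, C4-C6 forms, and C5-C6 and N8-C9 each drop to a single bond; no bond breaks outright. The structures show where these changes come from. The nitrogen partner `[CH2-:4]/[N+:8](C)=[CH:9]\[C:1](C)=O` is drawn with a positive charge on N8 and a negative charge on C4. N8 carries a methyl group and two further carbons: the methylene carbon C4, joined to it by a single bond, and the methine carbon C9, joined to it by a double bond. C9 bears the acetyl group, whose carbonyl carbon is C1. The atoms C4, N8 and C9 thus make a chain of three with a carbon at each end, and each end has one bond to make.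

The other partner `[CH2:5]=[CH:6]C=O` is an unsaturated aldehyde. C5 is the methylene end of its carbon-carbon double bond, and C6 is the alkene carbon that bears the formyl group. Each end of the chain pairs with one end of that double bond: C4 with C6, and C9 with C5. The product `C[C:1](=O)[C@@H:9]1[CH2:5][C@H:6](C=O)[CH2:4][N:8]1C` holds a five-membered ring of N8, C4, C6, C5 and C9. The acetyl group stands on C9 and the formyl group on C6, and C5 lies between these two ring carbons. The product is drawn with no formal charge, its remaining double bonds are those of the two carbonyl groups, and C6 and C9 have a defined configuration as drawn. In the calculation the transition state of this step is exo.

No structure was relaxed in a solvent: each number there rests on single points at the gas-phase geometries and is set against the gas phase; energies are electronic, at B3LYP-D3(BJ)/def2-SVP, the barrier counted from the complex of the two partners; 0.5 kcal/mol or less counts as about the same. For this step the calculation gives a barrier of 4.5 kcal/mol in the gas phase. In the conductor-like model acetonitrile lowers the barrier by 0.1 kcal/mol and toluene leaves it unchanged to the tenth of a kcal/mol: both count as about the same as in the gas phase. In SMD acetonitrile lowers the barrier by 0.3 kcal/mol and toluene lowers it by 0.1 kcal/mol: both count as about the same as in the gas phase. For each solvent the two continuum models, the conductor-like one and SMD, give barriers within 0.5 kcal/mol of each other. By charge is meant the IAO charge. The labelled atoms are C4 and C9, the carbons at the ends of the chain, N8, the nitrogen between them, C1, the acetyl carbonyl carbon, and C5 and C6, the alkene carbons of the aldehyde partner; at these atoms C9-C5 forms, C4-C6 forms, and C5-C6 and N8-C9 each drop to a single bond. The labelled atoms bear about as much charge, whatever its sign, at the transition state as at the reactant end of the path. Take 100 steps computed alike whose labelled atoms bear about as much charge, signs aside, at the transition state: acetonitrile in the conductor-like model lowers the barrier in 51 of them, leaves it about the same in 33 and raises it in 16; this step is among the 33 with about the same barrier; in SMD acetonitrile leaves this step's barrier about the same.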